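The groups at the reacting atoms can be read from the reaction as drawn: `CC[C@@H:2](C(C)(C)C)[C:4](=O)[CH:6]=[N+:1]=[N-:8]>>CC[C@@H:2](C(C)(C)C)[CH:6]=[C:4]=O.[N:1]#[N:8]`. The reactant is an open-chain diazo ketone with no ring. Its C2 is a stereocentre and bears an ethyl group, a tert-butyl group, one hydrogen and the carbonyl carbon C4. C4 carries the carbonyl oxygen and is singly bonded on its other side to C6. C6 bears one hydrogen and the diazo group, in which C6 is double-bonded to N1. N1 carries a formal positive charge and the terminal N8 a formal negative charge. As drawn, from left to right, this step is a Wolff rearrangement.

One molecule gives two. One bond forms and two break, and two further bonds rise in order. C6-N1 breaks, which separates the N1 and N8 pair from the carbon skeleton, and N1-N8 rises to a triple bond. The second product is therefore neutral dinitrogen, `N#N`. C2-C4 breaks and C2-C6 forms, so the carbon that bears the ethyl and tert-butyl groups is now attached to C6 and no longer to the carbonyl carbon. C4-C6 rises to a double bond. The oxygen stays on C4 throughout, and the list of changes contains no bond of the ethyl or tert-butyl group.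

What is new in `CC[C@H:2]([CH:6]=[C:4]=O)C(C)(C)C` is a ketene unit: C4 now bears just the oxygen and C6, with a double bond to each, while C6 bears its hydrogen and C2. As drawn, the configuration at C2 is kept, with C6 in the place of C4. Both products are drawn with no formal charges.

B3LYP-D3(BJ)/def2-SVP, gas phase, for energies, geometries and harmonic frequencies alike; in this class one molecule passes through the saddle point, and both barriers count from the reactant at its lowest located minimum. Vibrations keep half a quantum each even at absolute zero: the zero-point energy; its change on the way to the saddle point goes into the barrier. The barrier goes from 42.6 kcal/mol in electronic energy to 39.0 kcal/mol with zero-point energy: by -3.6 kcal/mol. 104 reactions counted for the class: a median correction of -3.6 kcal/mol, four in five between -3.9 kcal/mol and -3.3 kcal/mol. Taking 3.6 kcal/mol off the electronic barrier of each of these reactions gave the one with zero-point energy to within 0.3 kcal/mol in at least four cases in five: the margin to keep. 42.6 kcal/mol less 3.6 kcal/mol leaves 39.0 kcal/mol; computed: 39.0 kcal/mol; the gap, 0.0 kcal/mol, lies inside the margin. With the geometries unchanged, a better level, ωB97M-V/def2-TZVP, gives this step an electronic barrier of 32.8 kcal/mol.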